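The forecaster could see the drawn structures and the bonds that change. Every energy and every distance of the calculation stayed hidden from it.

The step as drawn is `CC(C)(C)O/[C:5]([C:4](C)=[O:7])=[C:9](\C)[CH3:8]>>CC(C)(C)O/[C:5](=[C:4](\C)[OH:7])[C:9](C)=[CH2:8]`.

As drawn, from left to right, this step is a [1,5] sigmatropic shift of hydrogen from a methyl group, cis to the carbonyl group, to the oxygen of an enone or enal, giving a dienol.

What can be read off the drawing? H8 sits on the methyl carbon C8, and C8 is joined to C9, which carries a second methyl group. C9 is double-bonded to C5. C5 bears the tert-butoxy group and is joined to the carbonyl carbon C4, which carries a methyl group and O7. H8-C8 breaks and H8-O7 forms. In the same step C8-C9 rises to a double bond, C5-C4 rises to a double bond, C9-C5 drops to a single bond and C4-O7 drops to a single bond. The product has a hydroxyl group on C4 and a methylene end at C8.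

Which way should the energy go? The forecaster reasoned that a carbonyl is considerably stronger than a carbon-carbon double bond plus a hydroxyl, so the step should be clearly uphill.

How hard should the hydrogen's passage be? The forecaster pictured H8 crossing from C8 to O7 through a cyclic arrangement. It mistook the breaking bond, which is allylic, for an unactivated methyl carbon-hydrogen bond, and argued that the hydrogen has to bridge two atoms far apart in the ground state. To the forecaster, the uphill balance would push the barrier further up.

Where should the transition state lie? The forecaster concluded that it should stand on the product side, with the carbon-hydrogen bond much elongated and the oxygen-hydrogen bond nearly formed. It expected one figure for the barrier, one distance for each of the two bonds to H8, and a late transition state.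

Which energies are meant from here on? The setting, unless another is named: electronic energy, B3LYP-D3(BJ)/def2-TZVP//B3LYP-D3(BJ)/def2-SVP, the gas phase, with a barrier measured from the minimum at the reactant end of the path.

How high is the saddle point? With the saddle point and the minima on both sides kept as optimised at B3LYP-D3(BJ)/def2-SVP, the barrier in electronic energy above the minimum at the reactant end of the path in the gas phase comes to 26.3 kcal/mol at B3LYP-D3(BJ)/def2-SVP, 29.8 kcal/mol at M06-2X/6-311+G(d,p), 25.6 kcal/mol at PBE0-D3(BJ)/def2-TZVP, 29.9 kcal/mol at ωB97M-V/def2-TZVP and 27.9 kcal/mol at B3LYP-D3(BJ)/def2-TZVP. The blind forecast of 41.0 kcal/mol for the barrier in electronic energy above the minimum at the reactant end of the path at B3LYP-D3(BJ)/def2-TZVP//B3LYP-D3(BJ)/def2-SVP in the gas phase came out 13.1 kcal/mol too high.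

Where does the path end? Next comes a reaction energy that comes to 11.5 kcal/mol in electronic energy between the minima at the two ends of the path at B3LYP-D3(BJ)/def2-TZVP//B3LYP-D3(BJ)/def2-SVP in the gas phase.

What does the saddle point look like on the carbon side of H8? The path begins with H8-C8 measuring 1.09 Å at the reactant end of the path. The optimised saddle point has H8-C8 measuring 1.40 Å at the transition state. The forecast of 1.45 Å for H8-C8 came out 0.05 Å too long, which counts as a hit.

And on the oxygen side? The path ends with H8-O7 measuring 0.97 Å at the product end of the path. The optimised saddle point has H8-O7 measuring 1.23 Å at the transition state. The forecast of 1.20 Å for H8-O7 came out 0.03 Å too short, which counts as a hit.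

What do the atoms of the transfer carry? The bond orders are of Wiberg's kind, in the IAO basis and the charges are IAO charges, at B3LYP-D3(BJ)/def2-SVP. The calculation starts with H8 with a charge of 0.16 e at the reactant end of the path and comes to H8 with a charge of 0.27 e at the transition state. The carbon end starts with C8 with a charge of -0.39 e at the reactant end of the path and comes to C8 with a charge of -0.46 e at the transition state. The oxygen end starts with O7 with a charge of -0.42 e at the reactant end of the path and comes to O7 with a charge of -0.44 e at the transition state.

How far have the bonds come? Around H8 the saddle point shows an H8-C8 bond order of 0.42 and an H8-O7 bond order of 0.43. In the chain of heavy atoms it shows a C8-C9 bond order of 1.36 and a C5-C4 bond order of 1.32. The remaining pair stands at a C9-C5 bond order of 1.33 and a C4-O7 bond order of 1.39.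

What does that come to as progress? H8-C8 has made 57% of its change in bond order, and H8-O7 has made 53% of its change in bond order. H8-C8 and H8-O7 are about equally far along at the transition state. Along the path the bonds change in one stage. The two forming and breaking bonds have made 55% of their change in bond order on average at the transition state.

The blind forecast that the transition state would be late does not hold: the transition state is central.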